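In the reaction `[Cl:3][C:6][Cl:1].c1ccc([C:9]#[C:8]C2OCCO2)cc1>>c1ccc([C:9]2=[C:8](C3OCCO3)[C@@:6]2([Cl:3])[Cl:1])cc1`, the bonds to make are C6-C9 and C6-C8, the bond to reduce in order is C8-C9, and none has to be broken outright.

The step drawn here, read from left to right, is an addition of a singlet carbene to an alkyne (a cyclopropene forms).

What is the first molecule? It is a single carbon, C6, with two chlorines, Cl1 and Cl3. As drawn, C6 has just these two bonds, no hydrogen and no formal charge.

What is the second molecule? It is an alkyne, with C8 and C9 as the two carbons of its triple bond. Neither of these carbons carries a hydrogen. C9 bears a phenyl ring. C8 bears a dioxolane group, attached through the ring carbon that stands between the two oxygens, and that ring carbon also carries a hydrogen. The dioxolane ring has five atoms, two of them oxygen, and its other two carbons are methylene groups.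

Where does the first molecule attach? C6 is joined to both ends of the triple bond, to C8 and to C9, so one carbon bridges the two alkyne carbons.

Does anything leave? Nothing does: every atom of both molecules is found in the product, and Cl1 and Cl3 are both still on C6.

What is new in the product? It is a cyclopropene, and its three-membered ring is new. In that ring, C8-C9 is a double bond, and C6 is the ring carbon with two chlorines, while C9 bears the phenyl ring and C8 the dioxolane group.

The geometries come from B3LYP-D3(BJ)/def2-SVP; the barriers, electronic energies in the gas phase, count from the complex of the two partners. Counted from the separated molecules this step's barrier at M06-2X/def2-TZVP is 1.1 kcal/mol: the two first bind to a complex 4.1 kcal/mol below them, and it is from that complex that the climb to the saddle point starts; so the barriers here count from it.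

Between M06-2X/def2-TZVP and ωB97M-V/def2-TZVP this step's barrier moves by +0.5 kcal/mol: from 5.2 kcal/mol to 5.7 kcal/mol. For that change the class's median is +0.9 kcal/mol over 111 steps computed alike; eight of ten lie between +0.4 kcal/mol and +1.6 kcal/mol; this step lies inside that span. A next step of this class computed alike: its barrier at M06-2X/def2-TZVP plus the class's median, give or take 0.7 kcal/mol, is what to expect at ωB97M-V/def2-TZVP: it held in eight of ten or more of these steps. For this step too the sum came within the allowance: 6.1 kcal/mol, 0.4 kcal/mol from its barrier at ωB97M-V/def2-TZVP; taken as it is, the barrier at M06-2X/def2-TZVP misses that at ωB97M-V/def2-TZVP by 0.5 kcal/mol; this step is itself among the 111 steps counted.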